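I start with the bonds in `CO[C@H]1[C@H]([N+](=O)[O-])[C@:5]2(C)[N:3]=[CH:9][C@H:2]1[N:4]=[N:7]2>>CO[C@H]1[C@H]([N+](=O)[O-])[C:5](C)=[N:3][CH:9]=[CH:2]1.[N:4]#[N:7]`. C5-N7 breaks. N4-C2 breaks. Those are the two bonds that have to go, and no bond joins two new partners.

Now the atoms around them. C5 and C2 are the bridgeheads of `CO[C@H]1[C@H]([N+](=O)[O-])[C@:5]2(C)[N:3]=[CH:9][C@H:2]1[N:4]=[N:7]2`. Three bridges of two atoms each connect them: N3 and C9, N7 and N4, and a pair of carbons with substituents. C5 carries the methyl group, and its neighbour in the carbon bridge carries the nitro group. The neighbour of C2 in that bridge carries the methoxy group.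

I follow the bonds that remain. N4 and N7 leave as `[N:4]#[N:7]`, and N7-N4 ends as its triple bond. C5-N3 rises to a double bond. C9-N3 drops to a single bond. C2-C9 rises to a double bond. I count the ring that stays in `CO[C@@H]1[CH:2]=[CH:9][N:3]=[C:5](C)[C@H]1[N+](=O)[O-]`: C5, N3, C9, C2 and the two substituted carbons make six atoms.

As drawn, from left to right, this step is a retro-Diels-Alder loss of dinitrogen from the bridged adduct of an azine and an alkene or allene.

The structures take me this far. How high is the saddle point? How far does that number differ from level to level? What does the reaction energy come to at each level? For these I turn to the calculation. The saddle point and the minima on both sides were optimised at B3LYP-D3(BJ)/def2-SVP, and every other level is a single point on those geometries.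

Unless something else is named, an energy here is an electronic energy at B3LYP-D3(BJ)/def2-SVP in the gas phase and a barrier is counted from the reactant at its lowest located minimum.

I write down the barriers one by one. My starting entry is a barrier of 5.4 kcal/mol at B3LYP-D3(BJ)/def2-SVP in the gas phase, in electronic energy, above the reactant at its lowest located minimum. Next comes a barrier of 5.0 kcal/mol at B3LYP/6-31G(d)//B3LYP-D3(BJ)/def2-SVP in the gas phase, in electronic energy, above the reactant at its lowest located minimum. Then I take another functional and get a barrier of 8.6 kcal/mol at PBE0-D3(BJ)/def2-SVP//B3LYP-D3(BJ)/def2-SVP in the gas phase, in electronic energy, above the reactant at its lowest located minimum. The list closes with a barrier of 8.9 kcal/mol at ωB97M-V/def2-TZVP//B3LYP-D3(BJ)/def2-SVP in the gas phase, in electronic energy, above the reactant at its lowest located minimum.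

Now the two ends of the step. I keep the same order of levels. My starting entry here is a -32.8 kcal/mol reaction energy at B3LYP-D3(BJ)/def2-SVP in the gas phase, in electronic energy, between the separate, relaxed molecules of the two sides. Next comes a -36.6 kcal/mol reaction energy at B3LYP/6-31G(d)//B3LYP-D3(BJ)/def2-SVP in the gas phase, in electronic energy, between the separate, relaxed molecules of the two sides. Then I note a -24.7 kcal/mol reaction energy at PBE0-D3(BJ)/def2-SVP//B3LYP-D3(BJ)/def2-SVP in the gas phase, in electronic energy, between the separate, relaxed molecules of the two sides. This list closes with a -35.5 kcal/mol reaction energy at ωB97M-V/def2-TZVP//B3LYP-D3(BJ)/def2-SVP in the gas phase, in electronic energy, between the separate, relaxed molecules of the two sides.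

Now I set each barrier beside the one from the level of the geometry. I take the levels in the same order again.

From B3LYP-D3(BJ)/def2-SVP to B3LYP/6-31G(d)//B3LYP-D3(BJ)/def2-SVP the barrier, counted from the reactant at its lowest located minimum, moves by 0.4 kcal/mol: the two values count as about the same; both barriers are in electronic energy in the gas phase.

I commit that entry to my notes and take the next one. From B3LYP-D3(BJ)/def2-SVP to PBE0-D3(BJ)/def2-SVP//B3LYP-D3(BJ)/def2-SVP the barrier, counted from the reactant at its lowest located minimum, rises by 3.2 kcal/mol; both barriers are in electronic energy in the gas phase.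

One level remains. From B3LYP-D3(BJ)/def2-SVP to ωB97M-V/def2-TZVP//B3LYP-D3(BJ)/def2-SVP the barrier, counted from the reactant at its lowest located minimum, rises by 3.5 kcal/mol; both barriers are in electronic energy in the gas phase.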